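`COC(=O)[N-:5][N+:2](C)=[CH2:1].C/[CH:7]=[CH:4]/C=O>>COC(=O)[N:5]1[N:2](C)[CH2:1][C@H:4](C=O)[C@H:7]1C`

`COC(=O)[N-:5][N+:2](C)=[CH2:1].C/[CH:4]=[CH:7]/C>>COC(=O)[N:5]1[N:2](C)[CH2:1][C@@H:4](C)[C@@H:7]1C`

The pair shown is made of two reactions of a single class: each time, from left to right as drawn, a 1,3-dipolar cycloaddition of an azomethine imine to an alkene.

The formyl member and the methyl member differ at one spot: C4 of the alkene carries a formyl group in the formyl member and a methyl group in the methyl member. On the left-hand side of each reaction stand two molecules. One is the same azomethine imine in both: C1 is a methylene end, double-bonded to N2; N2 carries a methyl group and the positive charge and is bonded to N5, which carries the methoxycarbonyl group and the negative charge. The other is the alkene, with its double bond C4-C7 and a methyl group on C7. On the right-hand side stands a single molecule, a five-membered ring with two nitrogens next to each other. Reading the two sides against each other, C1-C4 forms and N5-C7 forms, so the ring closes through these two new bonds. C1-N2 drops to a single bond, and C4-C7 drops to a single bond. Nothing is cut: every bond of the left-hand side still links the same atoms on the right. The changed group stands directly on C4, an atom whose bonds change, in the alkene and again in the ring, where C4 is bonded to C1 and C7.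

Only the medium changes; the reaction energies stay electronic and at B3LYP-D3(BJ)/def2-SVP; either member's reaction energy is a difference between the separate, relaxed molecules of the two sides: right-hand side less left-hand side; lower means more negative or less positive, and a lower member is named only where the two differ by more than 1.0 kcal/mol; reactants and products keep their gas-phase structures, and the solvent model is applied to these in a single-point calculation.

The reaction energies in the gas phase are -45.7 kcal/mol (the formyl member) and -50.0 kcal/mol (the methyl member): the methyl member is lower in reaction energy by 4.3 kcal/mol.

In a conductor-like polarizable continuum model of acetonitrile the reaction energy of the formyl member is -40.7 kcal/mol and that of the methyl member -46.7 kcal/mol; the two differ by 6.0 kcal/mol, with the methyl member the lower.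

On paper, the methyl member's reaction forwards and the formyl member's backwards add up to an exchange, whose energy is the methyl member's reaction energy less the formyl member's.

The shifts from the gas phase to the conductor-like model of acetonitrile are +5.0 kcal/mol (the formyl member) and +3.3 kcal/mol (the methyl member): the difference goes from -4.3 kcal/mol to -6.0 kcal/mol, a change of 1.7 kcal/mol.

For 288 counted pairs from 303 reactions of the class, the median shift of a reaction energy is 5.5 kcal/mol in size, the median change of a difference 0.8 kcal/mol; eight in ten differences change by 1.6 kcal/mol or less; of 200 pairs with a lower member in the gas phase, that member is still the lower in the conductor-like model of acetonitrile in 165, the other one in 3, and the call is too close in 32; this pair is one of the pairs counted for the class.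

Looking ahead to the next pair of this class, the difference in the conductor-like model of acetonitrile can be put equal to the one in the gas phase, a rule that is off by 1.6 kcal/mol or less eight times out of ten; of the 200 ranked pairs the ranking survives in 165; a difference changes by 0.8 kcal/mol in the median, a reaction energy on its own shifts by 5.5 kcal/mol: at least twice as much; the accuracy of the continuum model is not what these counts test.

In this pair the difference changes by 1.7 kcal/mol, outside the rule's 1.6 kcal/mol; in the gas phase as in the conductor-like model of acetonitrile, the lower reaction energy belongs to the methyl member.

How often such an estimate holds was counted on some computed cases of the class; for further cases it may hold less often.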